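The bonds to be made in `O=[N+]([O-])c1ccc([N:3]=[N+:6]=[N-:2])cc1.O=C[CH:9]=[CH2:7]>>O=C[C@@H:9]1[N:2]=[N:6][N:3](c2ccc([N+](=O)[O-])cc2)[CH2:7]1` are N3-C7 and N2-C9. N3 is the azide nitrogen that carries the nitrophenyl group and N2 is the terminal azide nitrogen. C7 is the methylene end of the alkene, and C9 carries the aldehyde group. Nothing is drawn as breaking outright: N3-N6 drops to a single bond, and C7-C9 drops to a single bond. The product holds a five-membered ring of C9, N2, N6, N3 and C7. As drawn, from left to right, this step is a 1,3-dipolar cycloaddition of an azide to an alkene.

What does the saddle point between these two sides look like? It was optimised, with the minima on both sides, at B3LYP-D3(BJ)/def2-SVP in the gas phase. At the saddle point the reacting atoms form a ring of five atoms. The shape is s-cis: the oxygen of the non-reacting carbonyl group on C9 stands on the same side of its bond to C9 as the double bond C7-C9. Every other level below is a single point on those structures.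

How high is that saddle point, and what number does each level put on it? Energies are given in electronic energy at B3LYP-D3(BJ)/def2-SVP in the gas phase and a barrier is counted from the separated molecules, unless something else is named. The step has a 10.9 kcal/mol barrier above the separated molecules, in electronic energy at B3LYP-D3(BJ)/def2-SVP in the gas phase. The first single point gives a 16.3 kcal/mol barrier above the separated molecules, in electronic energy at B3LYP/6-31G(d)//B3LYP-D3(BJ)/def2-SVP in the gas phase. With the second, which keeps that basis set and changes the functional, the calculation finds a 14.6 kcal/mol barrier above the separated molecules, in electronic energy at M06-2X/6-31G(d)//B3LYP-D3(BJ)/def2-SVP in the gas phase. The third keeps that functional, changes the basis set and yields a 19.4 kcal/mol barrier above the separated molecules, in electronic energy at M06-2X/def2-TZVP//B3LYP-D3(BJ)/def2-SVP in the gas phase.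

What lies between the two sides of the step? The optimised structures give a reaction energy that comes to -26.4 kcal/mol between the separate, relaxed molecules of the two sides, in electronic energy at B3LYP-D3(BJ)/def2-SVP in the gas phase. The first single point brings a reaction energy that comes to -21.8 kcal/mol between the separate, relaxed molecules of the two sides, in electronic energy at B3LYP/6-31G(d)//B3LYP-D3(BJ)/def2-SVP in the gas phase. The second comes out with a reaction energy that comes to -33.3 kcal/mol between the separate, relaxed molecules of the two sides, in electronic energy at M06-2X/6-31G(d)//B3LYP-D3(BJ)/def2-SVP in the gas phase. The third has a reaction energy that comes to -26.0 kcal/mol between the separate, relaxed molecules of the two sides, in electronic energy at M06-2X/def2-TZVP//B3LYP-D3(BJ)/def2-SVP in the gas phase.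

How large is the shift in the barrier against the level of the geometry, one single point at a time? From B3LYP-D3(BJ)/def2-SVP to B3LYP/6-31G(d)//B3LYP-D3(BJ)/def2-SVP the barrier, counted from the separated molecules, rises by 5.4 kcal/mol; both barriers are in electronic energy in the gas phase. For the second single point, from B3LYP-D3(BJ)/def2-SVP to M06-2X/6-31G(d)//B3LYP-D3(BJ)/def2-SVP the barrier, counted from the separated molecules, rises by 3.7 kcal/mol; both barriers are in electronic energy in the gas phase. For the third, from B3LYP-D3(BJ)/def2-SVP to M06-2X/def2-TZVP//B3LYP-D3(BJ)/def2-SVP the barrier, counted from the separated molecules, rises by 8.5 kcal/mol; both barriers are in electronic energy in the gas phase.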